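`c1ccc2c3c(ccc2c1)[C:3](=[O:5])CC1(CCNCC1)O3.[RuH2:6]<-1<-2(<-[C-]#[O+])<-[NH:1](CC[P]2(C(C)C)C(C)C)CC[P]1(C(C)C)C(C)C`

The organic partner is a ketone, with C3 bonded to O5 and to a fused aromatic ring system, and it rests against a ruthenium complex: `c1ccc2c3c(ccc2c1)[C:3](=[O:5])CC1(CCNCC1)O3.[RuH2:6]<-1<-2(<-[C-]#[O+])<-[NH:1](CC[P]2(C(C)C)C(C)C)CC[P]1(C(C)C)C(C)C>>c1ccc2c3c(ccc2c1)[C@@H:3]([O-:5])CC1(CCNCC1)O3.[RuH+:6]<-1<-2(<-[C-]#[O+])<-[NH:1](CC[P]2(C(C)C)C(C)C)CC[P]1(C(C)C)C(C)C`. The two drawn molecules make up one complex at the start. Both geometries and energies rest on a neural network potential named OrbMol v2. In the starting complex Ru6 carries carbon monoxide and an amine pincer with two diisopropylphosphino arms. Two hydrides also sit on Ru6, and H6 is one of them, while H1 sits on N1. What happens here is the shift of a hydride from a pincer complex of ruthenium to a carbonyl group, as far as the ion pair. By the drawing, C3-H6 forms, and Ru6-H6 breaks.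

The forecaster had the drawing, the kind of step, the method and a note on the starting form, but no number. The forecaster reasoned that H6 lay opposite the other hydride across Ru6, that each weakened the other's bond to the metal, and that the phosphines and the amine added electron density which the carbon monoxide only partly offset. The forecaster expected a very hydridic H6 and an easy, fairly early transfer. It judged the ketone a weaker acceptor, reasoning that C3 would pay slightly for losing its conjugation with the aromatic rings and the donation from the ring oxygen, though it expected little crowding there. It expected H1 to bond to O5 as charge built on that oxygen, stabilising both the saddle point and the product. It granted that separating charge in the gas phase is normally costly, but reasoned that the ions stayed in contact, with the alkoxide held by H1 and the cationic metal nearby, and that their attraction and the relief of the mutually weakening hydrides offset most of that cost. At the transition state it expected C3-H6 to remain long and Ru6-H6 to be stretched only modestly.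

Now for the calculation. OrbMol v2 was fitted to ωB97M-V/def2-TZVPD, and a small network taught at this level on like steps corrected the electronic energies. Zero-point energy is missing from the electronic energies, while a hydrogen moves in this step. Values are gas-phase electronic energy, counted from the starting minimum. The forward step meets a barrier that comes to 14.2 kcal/mol. Only one starting arrangement and conformer of the partners was followed. For the barrier the forecast stood at 9.0 kcal/mol, 5.2 kcal/mol too low. The end lies 12.4 kcal/mol above the start, leaving a barrier that comes to 1.8 kcal/mol for the way back. The guess for end minus start, 4.0 kcal/mol, proved 8.4 kcal/mol too low. In one direction, forward or back, the barrier is near the error of the method.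

Next comes the geometry, starting with the moving hydrogen. At the transition state C3-H6 comes to 1.56 Å. On C3-H6 in the transition structure the forecaster gave 1.58 Å, which is 0.02 Å too long. Ru6-H6 measures 1.77 Å at the saddle point. On Ru6-H6 in the transition structure the forecaster said 1.81 Å, which is 0.04 Å too long. The angle Ru6-H6-C3 measures 147° in the transition structure. On the ketone side, O5-C3 comes to 1.26 Å at the saddle point. On the amine side, Ru6-N1 is 2.19 Å at the saddle point, and N1-H1 reads 1.02 Å at the transition state. O5···H1 is 2.08 Å at the saddle, and the angle N1-H1-O5 measures 134° in the transition structure.

A few limits remain to keep in mind. At the end H6 still bridges to Ru6, though the drawing shows no bond. H1 stays on N1, and at the end it holds O5 in an ion pair, and its own move was not followed. No bond lengths are given for the start and the end, as too few were checked. The other steps of the cycle were left out.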